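A: The drawing comes first: `OC[C:6](/[CH:4]=[CH:2]/CCC[CH:3]=[CH2:7])=[CH2:5]>>OC[C:6]1=[CH:4][C@@H:2]2CCC[C@H:3]2[CH2:7][CH2:5]1`. The forecaster thought that neither partner was activated.

B: Which partners? Read them off for me.

A: C5 is double-bonded to C6, and C6 carries the hydroxymethyl group. C6 is singly bonded to C4, and C4 is double-bonded to C2. At the other end of the chain stands the double bond C3-C7, and three methylene groups link C3 to C2.

B: What has to change?

A: Two bonds form, C2-C3 and C5-C7. C4-C6 rises to a double bond, while C2-C4, C6-C5 and C3-C7 each drop to a single bond. The product holds a six-membered ring fused to a five-membered ring.

A: The step drawn here, read from left to right, is an intramolecular Diels-Alder reaction.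

B: How did the forecaster get from there to a barrier?

A: It expected a large frontier-orbital gap to show in the climb. It also expected the tether to freeze several rotations, and that should add to the free energy.

B: And the new bonds?

A: The forecaster reasoned that the short tether would pull C2 and C3 together, so C2-C3 should be the shorter of the two. C5-C7 should trail it.

B: The overall look of the saddle point?

A: The forecaster concluded that both bonds would stand roughly midway and that the transition state would be central.

B: On to the calculation. How high is the climb?

A: Unless something else is named, an energy here is a free energy (harmonic, 1 atm) at ωB97M-V/def2-TZVP on geometries from B3LYP-D3(BJ)/def2-SVP in the gas phase and a barrier is counted from the minimum at the reactant end of the path. The step as a whole comes with a reaction energy of -32.2 kcal/mol in free energy (harmonic, 1 atm) between the minima at the two ends of the path at ωB97M-V/def2-TZVP//B3LYP-D3(BJ)/def2-SVP in the gas phase. The climb comes out as a 29.2 kcal/mol barrier in free energy (harmonic, 1 atm) above the minimum at the reactant end of the path at ωB97M-V/def2-TZVP//B3LYP-D3(BJ)/def2-SVP in the gas phase. The blind forecast of 29.5 kcal/mol for the barrier in free energy (harmonic, 1 atm) above the minimum at the reactant end of the path at ωB97M-V/def2-TZVP//B3LYP-D3(BJ)/def2-SVP in the gas phase proved 0.3 kcal/mol too high, which counts as a hit.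

B: What about C2-C3 at the saddle point?

A: The optimised structure has a C2-C3 distance of 2.23 Å at the transition state. The forecast of 2.18 Å for C2-C3 proved 0.05 Å too short, which counts as a hit.

B: And its partner bond?

A: The same structure has a C5-C7 distance of 2.24 Å. The forecast of 2.32 Å for C5-C7 proved 0.08 Å too long, which counts as a hit.

B: Put the two side by side.

A: C2-C3 at the transition state, 2.23 Å, and C5-C7, 2.24 Å, are about the same. The path ends with a C2-C3 distance of 1.53 Å at the product end of the path and a C5-C7 distance of 1.54 Å.

B: How far along are they at the saddle point?

A: The charges are IAO charges and the bond orders are of Wiberg's kind, in the IAO basis, at B3LYP-D3(BJ)/def2-SVP. The two forming bonds carry a bond order of 0.34 for C2-C3 at the transition state and a bond order of 0.38 for C5-C7. C2-C3 has covered 34% of the way to its product bond order, and C5-C7 has covered 38% of the way to its product bond order.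

B: And the bonds that were drawn from the start?

A: The conjugated unit shows a bond order of 1.34 for C4-C6, a bond order of 1.50 for C2-C4 and a bond order of 1.48 for C6-C5. The chain end shows a bond order of 1.52 for C3-C7.

B: What do the two new bonds look like as a pair?

A: On average the two forming bonds stand at 36% of their change in bond order. The computed step has a synchronicity of 0.95 at the transition state, and at the transition state, C5-C7 and C2-C3 are about equally far along. The path has a single stage.

B: Where on the path does the saddle point stand?

A: The blind forecast that the transition state would be central does not hold: the saddle point is early.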